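The methyl member: `CC[C:9](C)=[N+:6]=[N-:2].C[C:7]#[CH:4]>>CC[C@@:9]1(C)[N:6]=[N:2][CH:4]=[C:7]1C`. The methoxy member: `CC[C:9](C)=[N+:6]=[N-:2].CO[C:7]#[CH:4]>>CC[C@:9]1(C)[N:6]=[N:2][CH:4]=[C:7]1OC`.

Read from left to right, both reactions drawn here are of one class: each is a 1,3-dipolar cycloaddition of a diazo compound to an alkyne.

One group separates the two structures: on the alkyne carbon C7, the methyl member carries a methyl group and the methoxy member carries a methoxy group, bound to C7 through its oxygen. This group stands directly on an atom that takes a new bond. The alkyne is propyne in the methyl member and methoxyethyne in the methoxy member; in both, C4 is the terminal carbon and carries one hydrogen. The diazo compound is identical in the two members. Its C9 bears an ethyl and a methyl group and is double-bonded to N6, which carries the positive formal charge; N6 is joined to the terminal N2, which carries the negative one. In each reaction two bonds form, the new bond C9-C7 and the new bond N2-C4, and no bond breaks outright. C9-N6 drops to a single bond, and the triple bond C7-C4 becomes a double bond. Each product is a five-membered ring of C9, N6, N2, C4 and C7, with a nitrogen-nitrogen double bond in the ring. C9 is a stereocentre there, still bearing its ethyl and methyl groups, and C7 still bears the varied group.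

The geometries come from B3LYP-D3(BJ)/def2-SVP for both kinds of energy, the harmonic frequencies from the same level; at 1.0 kcal/mol or less a gap counts as too close to call; the level B3LYP-D3(BJ)/def2-SVP and the gas phase apply to every barrier here; both members' barriers are counted from the separated molecules; a zero-point-corrected energy holds the electronic energy and the zero-point energy of the harmonic vibrations.

The barriers in electronic energy are 12.0 kcal/mol for the methyl member and 6.9 kcal/mol for the methoxy member: the methoxy member has the lower barrier, by 5.1 kcal/mol.

In the zero-point-corrected energy one finds a barrier of 13.2 kcal/mol for the methyl member and of 8.0 kcal/mol for the methoxy member; between the two lies a gap of 5.2 kcal/mol, the methoxy member being the lower.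

The change from electronic energy to the zero-point-corrected energy moves the methyl member's barrier by +1.2 kcal/mol and the methoxy member's by +1.1 kcal/mol; with its sign, as the methoxy member's barrier less the methyl member's, the gap reads -5.1 kcal/mol and then -5.2 kcal/mol: a move of 0.1 kcal/mol.

Taking the counted pairs of the class together, 327 pairs of 313 reactions, a single barrier moves by a median of 1.1 kcal/mol, the gap of a pair by a median of 0.2 kcal/mol, signs left aside; eight of ten gaps stay within 0.3 kcal/mol; counted over the 226 pairs whose gap is called in electronic energy: the same order in the zero-point-corrected energy in 219, the other order in none, too close to call in 7; this pair is one of those counted.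

If a further pair of this class is in question, take the gap in electronic energy as the estimate of the gap in the zero-point-corrected energy, usually to within 0.3 kcal/mol; against a gap's 0.2 kcal/mol, a barrier's own median move is 1.1 kcal/mol: twice as much or more; what is counted is what the change of the kind of energy does to a pair's gap, not the error of the harmonic treatment.

This pair's own move of the gap, 0.1 kcal/mol, lies within the 0.3 kcal/mol that covers eight cases of ten; and the order stands: the lower barrier is the methoxy member's in electronic energy and in the zero-point-corrected energy.

How often such an estimate holds was counted on some computed cases of the class; for further cases it may hold less often.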